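Let us put the step on the board: `[CH2:2]=[S+:4][O-:3].c1coc([C:9]#[CH:1])n1>>c1coc([C:9]2=[CH:1][O:3][S:4][CH2:2]2)n1`. Partner A is `[CH2:2]=[S+:4][O-:3]`, which bears C2, O3 and S4, and partner B is `[CH:1]#[C:9]c1ncco1`, which bears C1 and C9. We start with what sits on the reacting atoms. On partner A, C2 is a methylene end, double-bonded to S4, and S4 carries O3, with a formal positive charge on the sulfur and a formal negative charge on the oxygen. On partner B, C1 is the terminal alkyne carbon and bears a hydrogen. C9 is the internal alkyne carbon and carries the oxazole ring, attached through the ring carbon that stands between the ring oxygen and the ring nitrogen.

The step drawn here, read from left to right, is a 1,3-dipolar cycloaddition of a sulfine (a thiocarbonyl oxide) to an alkyne.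

Now we mark up the drawing. Two bonds form, C2-C9 and O3-C1, and they close a five-membered ring through C2, C9, C1, O3 and S4. C2-S4 drops to a single bond, and C9-C1 goes from a triple to a double bond.

What would one expect from the structures alone? The forecaster reasoned that C2 would be the best donor of the dipole, which is probably mistaken, as the donor end of a sulfine is usually taken to be the oxygen. The forecaster reasoned that the oxazole ring would pull density from the alkyne and make C9 the best acceptor, but it mistook the end, since such a ring makes the far carbon, C1, the better acceptor. The forecaster concluded that C2-C9 would be further along than O3-C1 at the transition state. The forecaster pictured O3-C1 as noticeably longer than C2-C9 there. The forecaster thought the alkyne a stiff partner and the sulfine a less than ideal dipole, and it reasoned from both to its estimate of the barrier.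

What does the transition state look like? The optimised structure has C2-C9 at 2.24 Å and O3-C1 at 2.12 Å at the transition state. The forecast of 2.20 Å for C2-C9 was 0.04 Å too short, which counts as a hit. The forecast of 2.35 Å for O3-C1 was 0.23 Å too long. For scale, the new ring has C2-C9 at 1.51 Å at the product end of the path and O3-C1 at 1.34 Å.

We also need our scales on the board: charges are IAO charges and bond orders are Wiberg bond orders in the IAO basis, at B3LYP-D3(BJ)/def2-SVP. How far has each forming bond come? The bond order of C2-C9 at the transition state, 0.32, and that of O3-C1, 0.32, are about the same. The blind forecast that C2-C9 would be further along than O3-C1 at the transition state does not hold: C2-C9 and O3-C1 are about equally far along at the transition state. On the two multiple bonds of the drawing we read C9-C1 with a bond order of 2.40 at the transition state and C2-S4 with a bond order of 1.42. Where does this put the structure along the path? The two forming bonds have made 30% of their change in bond order on average, and the saddle point is early.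

Which frontier pairing lies closer? The gap from the HOMO of partner B to the LUMO of partner A at B3LYP-D3(BJ)/def2-SVP, 4.5 eV, is smaller than the gap from the HOMO of partner A to the LUMO of partner B at B3LYP-D3(BJ)/def2-SVP, 5.9 eV. Which partner gives electrons? We find a net charge of 0.02 e on partner A at the transition state and a net charge of -0.02 e on partner B at the transition state.

Now we turn to energies. Unless something else is named, an energy here is an electronic energy at ωB97M-V/def2-TZVP on geometries from B3LYP-D3(BJ)/def2-SVP in the gas phase, and a barrier is counted from the complex of the two partners. How high is the climb? The calculation gives a barrier of 23.6 kcal/mol in electronic energy above the complex of the two partners at ωB97M-V/def2-TZVP//B3LYP-D3(BJ)/def2-SVP in the gas phase. The blind forecast of 19.0 kcal/mol for the barrier in electronic energy above the complex of the two partners at ωB97M-V/def2-TZVP//B3LYP-D3(BJ)/def2-SVP in the gas phase was 4.6 kcal/mol too low.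

What does it cost to bend each partner into shape? The electronic distortion energy of partner A at B3LYP-D3(BJ)/def2-SVP in the gas phase, 11.3 kcal/mol, is larger than that of partner B, 9.7 kcal/mol. Against that cost we set an electronic interaction energy of -12.3 kcal/mol between the two distorted partners at the transition state at B3LYP-D3(BJ)/def2-SVP in the gas phase.

Where does the step end? The path has a single stage, and at its close we arrive at a reaction energy of -53.4 kcal/mol in electronic energy between the minima at the two ends of the path at ωB97M-V/def2-TZVP//B3LYP-D3(BJ)/def2-SVP in the gas phase.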